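`C=[CH:9]C.C[N:5](N)[C:8]#N`

On the alkene side, a methyl group and a doubly bonded methylene end sit on the reacting carbon C9, and on the other side N5 carries a methyl group and an amino group beside the cyano carbon C8: `C=[CH:9]C.C[N:5](N)[C:8]#N>>C[NH:5]N.C=[C:9](C)[C:8]#N`. The bonds that change in this step: a carbon-carbon bond forms, a hydrogen-nitrogen bond forms, a carbon-hydrogen bond breaks and a carbon-nitrogen bond breaks; the members of its class, steps that start from two molecules, drawn from a public data set and recomputed here, share this pattern. Of a structure only the changing bonds, and which of them have an atom in common, decide on membership; 10 non-hydrogen atoms is the largest member's size. The molecule `C=[CH:9]C` is propene, and C9 is its alkene carbon that bears the methyl group and the hydrogen H9. The molecule `C[N:5](N)[C:8]#N` is a hydrazine with a cyano group on one nitrogen: N5 holds that group through C8, and the neighbouring nitrogen is that of the amino group, with its two hydrogens. C8 is triply bonded to a terminal nitrogen that carries no label. Two single bonds are lost: C9-H9 breaks at the alkene carbon, and N5-C8 breaks at the substituted nitrogen. At the saddle point the four reacting atoms form a ring, in the sequence C9, H9, N5, C8. Methylhydrazine, `C[NH:5]N`, has N5-H9 as its new bond, and N5 now bears the former H9, the methyl group and the amino group. Methacrylonitrile, `C=[C:9](C)[C:8]#N`, has C8-C9 as its new bond, and C9 now bears the cyano group in the position of H9. On geometries from B3LYP-D3(BJ)/def2-SVP throughout: electronic energies in the gas phase, with barriers from the separated molecules. Between B3LYP-D3(BJ)/def2-SVP and ωB97M-V/def2-TZVP this step's barrier moves by +6.6 kcal/mol: from 71.0 kcal/mol to 77.6 kcal/mol. Of its class 130 steps are computed alike: for them that move has a median of +4.6 kcal/mol, and eight of ten lie between +3.1 kcal/mol and +6.4 kcal/mol: this step lies over the upper end of that span. Take the barrier at B3LYP-D3(BJ)/def2-SVP of a next step computed alike and add the median of its class; the barrier at ωB97M-V/def2-TZVP should lie within 1.8 kcal/mol of that: of the steps counted, eight of ten or more bear that out. Taken as it is, this step's barrier at B3LYP-D3(BJ)/def2-SVP misses the one at ωB97M-V/def2-TZVP by 6.6 kcal/mol; once the median is added the distance is 2.0 kcal/mol (the sum: 75.6 kcal/mol): outside the allowance. This step is itself among the 130 steps counted.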